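In `Clc1ccc([C:5]#[N+:2][S-:9])cc1.c1csc([C:3]#[CH:7])c1>>Clc1ccc(-[c:5]2[n:2][s:9][c:3](-c3cccs3)[cH:7]2)cc1` the bonds to make are C5-C7 and S9-C3, and the bonds that stay but change are the two triple bonds, C5-N2 and C7-C3. As drawn, from left to right, this step is a 1,3-dipolar cycloaddition of a nitrile sulfide to an alkyne.

The nitrile sulfide, `[S-:9][N+:2]#[C:5]c1ccc(Cl)cc1`, is a benzene ring with two groups para to each other: a chlorine atom and a straight-drawn chain of three atoms, C5, N2 and S9. C5 is bonded to a carbon of the benzene ring and joined to N2 by a triple bond. N2 carries a formal positive charge and is singly bonded to S9. S9 carries a formal negative charge and sits at the end of the chain, bonded to N2 alone. The molecule as a whole is neutral.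

The alkyne, `[CH:7]#[C:3]c1cccs1`, is a thiophene with an ethynyl group on the ring carbon next to the ring sulfur. In that group C3 is bonded to the thiophene carbon, C7 carries the hydrogen, and a triple bond joins the two.

The reacting ends are C5 and S9 on one side, C7 and C3 on the other. C5 binds C7, the alkyne carbon with the hydrogen. S9 binds C3, the alkyne carbon with the thiophene. The chlorine stays where it is, and the thiophene ring takes no part in any bond change. Every atom of both molecules ends up in one product, and no atom leaves.

What is new in `Clc1ccc(-[c:5]2[cH:7][c:3](-c3cccs3)[s:9][n:2]2)cc1` is a five-membered isothiazole ring made of C5, N2, S9, C3 and C7, three of its atoms from the nitrile sulfide and two from the alkyne. C5 now bears the chlorophenyl group, C3 the thiophene ring and C7 its hydrogen, and the product is drawn with no formal charges.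

In this class two molecules meet at the saddle point; level, geometries and harmonic frequencies: B3LYP-D3(BJ)/def2-SVP; ideal gases, 298.15 K, 1 atm each; barriers count from the separated molecules. The Gibbs free energy of activation is the electronic barrier plus the changes in zero-point energy and thermal enthalpy, plus the entropy term, which is minus the temperature times the change in entropy. 6.9 kcal/mol in electronic energy, 18.5 kcal/mol in free energy: a correction of +11.6 kcal/mol. Two molecules become one unit at the saddle point, so free motion turns into vibration: the entropy term alone comes to +11.4 kcal/mol. In the 337 reactions counted for this class the median correction is +12.0 kcal/mol, four in five from +10.6 kcal/mol to +13.8 kcal/mol; here it lies inside that range. For a further reaction of the class: its electronic barrier plus 12.0 kcal/mol, margin 1.8 kcal/mol: enough in at least four of five counted reactions. Here: 18.9 kcal/mol by the sum, 18.5 kcal/mol by the calculation: 0.4 kcal/mol apart, inside the margin.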